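Start at the reactant end of the path, where each bond stands as drawn in the two partners: `C[N+:7](=[CH2:9])[CH2-:2].C[C:4](C)=[CH:8]OC(F)(F)F>>C[N:7]1[CH2:9][C:4](C)(C)[C@H:8](OC(F)(F)F)[CH2:2]1`. As drawn, from left to right, this step is a 1,3-dipolar cycloaddition of an azomethine ylide to an alkene. Take the structures one at a time and trust only what they show. In `C[N+:7](=[CH2:9])[CH2-:2]`, N7 carries a methyl group and a formal plus charge, it is double-bonded to C9, and it is joined to C2, which carries the formal minus charge. In `C[C:4](C)=[CH:8]OC(F)(F)F`, C4 holds two methyl groups and a double bond to C8, and C8 holds one hydrogen and the trifluoromethoxy group. The drawn product `C[N:7]1[CH2:9][C:4](C)(C)[C@H:8](OC(F)(F)F)[CH2:2]1` has a ring of five atoms: N7, C9, C4, C8 and C2. C9 is bonded to C4 there, and C2 to C8, so two new bonds must form, C9-C4 and C2-C8. C9-N7 drops to a single bond. C4-C8 drops to a single bond.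

That much the drawing shows. What it leaves open is how high the path climbs and how the two new bonds share the work, and those answers need numbers from the calculation. Unless the sentence names something else, read every energy as electronic energy at B3LYP-D3(BJ)/def2-SVP in the gas phase and every barrier as measured from the complex of the two partners. The bond orders are of Wiberg's kind, in the IAO basis and the charges are IAO charges.

What separates C9 from C4, and C2 from C8, at a point on the way up? 25% of the way along the stretch of the path in which the bonds change, the electronic energy at B3LYP-D3(BJ)/def2-SVP in the gas phase lies 5.2 kcal/mol above the complex of the two partners; C9-C4 measures 2.62 Å (bond order 0.15), C2-C8 measures 2.57 Å (0.15). Where does the transition state lie? The transition state is reached at 36% of the stretch of the path in which the bonds change. And how far have the two forming bonds got there? At the transition state the two forming bonds stand, on average, at 24% of their change in bond order; under 40% counts as early and over 60% as late, so it is early; the per cent of the stretch measures something else, the place on the way. In the calculation the reacting atoms at the transition state form a ring of five atoms, in the endo arrangement, with the trifluoromethoxy group as the reference.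

How high is that transition state? The calculation gives a 5.9 kcal/mol barrier at B3LYP-D3(BJ)/def2-SVP in the gas phase, in electronic energy, above the complex of the two partners. Beside it stands a 7.6 kcal/mol barrier at ωB97M-V/def2-TZVP//B3LYP-D3(BJ)/def2-SVP in the gas phase, in electronic energy, above the complex of the two partners.

The path runs in one stage. A sceptic still asks how the two new bonds divide that path. Do C2-C8 and C9-C4 change together, or one after the other? Along the path C2-C8 and C9-C4 change together. Where along the stretch does each bond reach its midpoint? C9-C4 is half changed at 55% of the stretch of the path in which the bonds change, and C2-C8 is half changed at 54% of that stretch.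

What stands between C9 and C4, and between C2 and C8, past the transition state? 74% of the way along the stretch of the path in which the bonds change, the electronic energy at B3LYP-D3(BJ)/def2-SVP in the gas phase lies 15.7 kcal/mol below the complex of the two partners; C9-C4 measures 2.03 Å (bond order 0.73), C2-C8 measures 1.95 Å (0.77). From the point at 74% of that stretch the energy has 41.0 kcal/mol yet to fall to the minimum at the product end of the path. The calculation finds a -56.7 kcal/mol reaction energy at B3LYP-D3(BJ)/def2-SVP in the gas phase, in electronic energy, between the minima at the two ends of the path.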